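Student: A paper quotes one barrier for this cycloaddition; how far does that number depend on the level at which it is evaluated?

Tutor: Let us begin with the two molecules as drawn. The diene `CC(=O)O[C:9]([CH:5]=[CH2:6])=[CH2:8]` has four reacting carbons, C6, C5, C9 and C8. C6 and C8 are the methylene ends, C5 bears one hydrogen, and C9 bears the acetoxy group through its oxygen. The other molecule, `O=C1OC[CH:4]=[CH:7]1`, is a five-membered lactone. Its ring double bond is C4-C7; C7 sits next to the carbonyl carbon, and C4 sits next to the ring methylene group that is bonded to the ring oxygen.

Now read the product, `CC(=O)O[C:9]1=[CH:5][CH2:6][C@@H:4]2COC(=O)[C@@H:7]2[CH2:8]1`. C6-C4 forms and C8-C7 forms, so two new carbon-carbon bonds close a ring fused to the lactone. C6-C5 drops to a single bond, C9-C8 drops to a single bond, and C4-C7 drops to a single bond, while C5-C9 rises to a double bond that still carries the acetoxy group on C9. At the saddle point the reacting atoms form a ring of six atoms, and the approach is endo.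

The saddle point and the minima on both sides were optimised at B3LYP-D3(BJ)/def2-SVP in the gas phase; every other level is a single point on those geometries. A word on conventions: what follows is electronic energy at B3LYP-D3(BJ)/def2-SVP in the gas phase wherever nothing else is named, with each barrier counted from the separated molecules.

What does leaving the geometry's own level do to the barrier? Which way does each change go, and by how much? I take the levels in the order of their names. To start with the other small basis set, in electronic energy in the gas phase, the change from B3LYP-D3(BJ)/def2-SVP to B3LYP-D3(BJ)/6-31G(d)//B3LYP-D3(BJ)/def2-SVP moves the barrier, counted from the separated molecules, by 0.4 kcal/mol, which counts as about the same. Next, in electronic energy in the gas phase, the change from B3LYP-D3(BJ)/def2-SVP to B3LYP-D3(BJ)/def2-TZVP//B3LYP-D3(BJ)/def2-SVP raises the barrier, counted from the separated molecules, by 5.6 kcal/mol. Turning to the second family of names, in electronic energy in the gas phase, the change from B3LYP-D3(BJ)/def2-SVP to ωB97X-D/6-311+G(d,p)//B3LYP-D3(BJ)/def2-SVP raises the barrier, counted from the separated molecules, by 7.8 kcal/mol. For the remaining level, in electronic energy in the gas phase, the change from B3LYP-D3(BJ)/def2-SVP to ωB97X-D/def2-TZVP//B3LYP-D3(BJ)/def2-SVP raises the barrier, counted from the separated molecules, by 9.7 kcal/mol.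

How high, then, is the barrier itself in each case? In the same order of levels, with the saddle point and the minima on both sides kept as optimised at B3LYP-D3(BJ)/def2-SVP, the barrier in electronic energy above the separated molecules in the gas phase comes to 11.6 kcal/mol at B3LYP-D3(BJ)/def2-SVP, 11.1 kcal/mol at B3LYP-D3(BJ)/6-31G(d), 17.2 kcal/mol at B3LYP-D3(BJ)/def2-TZVP, 19.3 kcal/mol at ωB97X-D/6-311+G(d,p) and 21.3 kcal/mol at ωB97X-D/def2-TZVP.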